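`CC(C)(C)O[C@H:2]1[CH:8]=[CH:3][S:6]1`

Start with the bonds to be made and broken, among them S6-C2, S6-C3, C8-C2 and C3-C8, and read them from the drawing: `CC(C)(C)O[C@H:2]1[CH:8]=[CH:3][S:6]1>>CC(C)(C)O/[CH:2]=[CH:8]/[CH:3]=[S:6]`. The step drawn here, read from left to right, is a four-electron ring opening of a 2H-thiete. What do you have on the left? You have a four-membered ring of C2, C8, C3 and S6, with a double bond drawn between C3 and C8. C2 is the ring's saturated carbon and a stereocentre: it holds S6, C8, one hydrogen and the oxygen of a tert-butoxy group. C3 and C8 each bear one hydrogen. Which bond goes? S6-C2 breaks, and the ring is open. What changes along the chain? C8-C2 rises to a double bond, C3-C8 drops to a single bond, and S6-C3 rises to a double bond. What is new on the right? Sulfur now ends an open chain, bonded to C3 alone, and C2 is no longer a stereocentre: its tert-butoxy oxygen stands trans to C3 across the new double bond. In the steps of this class one molecule passes through the saddle point; either barrier is a height above the reactant at its lowest located minimum; energies, harmonic frequencies and geometries are from B3LYP-D3(BJ)/def2-SVP, the gas ideal, 1 atm, 298.15 K. A free energy of activation holds more than the electronic barrier: the changes in zero-point energy and thermal enthalpy, and the entropy change times minus the temperature. The electronic barrier of this step, 6.4 kcal/mol, becomes 5.7 kcal/mol in free energy: the correction amounts to -0.7 kcal/mol. The class is counted over 106 steps: their median correction is -1.2 kcal/mol, and four in five of them fall between -1.9 kcal/mol and -0.5 kcal/mol; the step told here lies inside that range. With 1.2 kcal/mol taken off, the electronic barrier met the barrier in free energy within 0.7 kcal/mol in at least four of five counted steps; the same serves for a further step of the class. Tried on this step: 6.4 kcal/mol with 1.2 kcal/mol taken off comes to 5.2 kcal/mol; the calculation gives 5.7 kcal/mol: 0.5 kcal/mol off, inside the margin.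

How often such an estimate holds was counted on some computed cases of the class; for further cases it may hold less often.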